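Student: In `N[C:1]1([NH2:7])C[CH:2]1[CH:3]=[CH2:5]>>[H]/[N:7]=[C:1](/N)C/[CH:2]=[CH:3]/[CH3:5]`, C5-H7 has to form, and N7-H7 and C1-C2 have to break: how high is the barrier of this step?

Tutor: The steps classed with this one are steps that start from one molecule, taken from two public data sets and computed anew; they share one pattern of bonds with it: a carbon-hydrogen bond forms, a carbon-carbon bond breaks, a hydrogen-nitrogen bond breaks, a carbon-carbon single bond becomes a double bond, a carbon-nitrogen single bond becomes a double bond and a carbon-carbon double bond becomes a single bond. In the steps of one class the same bonds change and the same ones share an atom; the members have at most 10 non-hydrogen atoms.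

Start with the reactant, a cyclopropane. C1, C2 and an unlabelled methylene carbon make up its three-membered ring. C1 bears two amino groups, the labelled N7 and an unlabelled one, and N7 carries H7 and one further hydrogen. C2 bears one hydrogen and a vinyl group, with C3 as the inner carbon of that group and C5 as its methylene end. Breaking C1-C2 opens the ring, and a chain runs from C1 through the methylene carbon to C2. At the saddle point the six atoms H7, N7, C1, C2, C3 and C5 form a ring. The product is an open-chain amidine. C1-N7 rises to a double bond, and N7 keeps one hydrogen. C2-C3 rises to a double bond, drawn trans. C3-C5 drops to a single bond, and C5 is now a methyl end.

In this class one molecule passes through the saddle point; its barriers here are measured from the minimum at the reactant end of the path, at B3LYP-D3(BJ)/def2-SVP, gas phase, on that level's own geometries and harmonic frequencies. To the electronic barrier is added the change in zero-point energy, the energy that a molecule's vibrations keep even at absolute zero. This step has an electronic barrier of 31.2 kcal/mol; with zero-point energy it stands at 28.1 kcal/mol: a correction of -3.1 kcal/mol. 44 steps of the class are counted: their median correction is -4.6 kcal/mol, and four of five run from -5.4 kcal/mol to -3.5 kcal/mol; this step's correction lies over that range. The rule to carry over: electronic barrier less 4.6 kcal/mol gives the barrier with zero-point energy, within 1.1 kcal/mol for at least four in five counted steps. On this step the rule predicts 26.6 kcal/mol, the calculation finds 28.1 kcal/mol, 1.5 kcal/mol away, outside the margin. This step's electronic barrier is better taken from ωB97M-V/def2-TZVP, which on the same geometries gives 40.4 kcal/mol.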